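`Brc1ccc([CH2:1]/[CH:7]=[CH:2]\[CH:6]=[CH:9]/[CH:10]=[CH2:8])cc1`

Find the bond to make, H1-C8, and the bond to break, H1-C1, in this drawing: `Brc1ccc([CH2:1]/[CH:7]=[CH:2]\[CH:6]=[CH:9]/[CH:10]=[CH2:8])cc1>>Brc1ccc(/[CH:1]=[CH:7]/[CH:2]=[CH:6]\[CH:9]=[CH:10]/[CH3:8])cc1`. H1-C8 forms and H1-C1 breaks. Where does the hydrogen start? On C1, the carbon that carries the bromine-bearing benzene ring. Where does it end up? On C8, the methylene end of the chain, which becomes a methyl group. The step drawn here, read from left to right, is a [1,7]-sigmatropic hydrogen shift.

What happens to the chain between those two carbons? Walk along it from C1: C1-C7 rises to a double bond, C7-C2 drops to a single bond, C2-C6 rises to a double bond, C6-C9 drops to a single bond, C9-C10 rises to a double bond and C10-C8 drops to a single bond.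

The saddle point and the minima on both sides were optimised at B3LYP-D3(BJ)/def2-SVP, and that is the geometry's own level. The other two levels here, B3LYP/def2-SVP and B3LYP-D3(BJ)/def2-TZVP, are single points on those structures. That leaves you two questions. How high is the barrier at each of the three levels? And what reaction energy does each one give?

Let us fix the terms before any number. Energies are given in electronic energy at B3LYP-D3(BJ)/def2-SVP in the gas phase, unless something else is named, and a barrier is counted from the reactant at its lowest located minimum. Start where the structures were found: the step has a barrier of 18.1 kcal/mol in electronic energy above the reactant at its lowest located minimum at B3LYP-D3(BJ)/def2-SVP in the gas phase. Now take the dispersion term away and keep the basis set: the calculation arrives at a barrier of 20.7 kcal/mol in electronic energy above the reactant at its lowest located minimum at B3LYP/def2-SVP//B3LYP-D3(BJ)/def2-SVP in the gas phase. Put the dispersion term back and turn to the second basis set: here the step has a barrier of 20.3 kcal/mol in electronic energy above the reactant at its lowest located minimum at B3LYP-D3(BJ)/def2-TZVP//B3LYP-D3(BJ)/def2-SVP in the gas phase.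

Now the two ends of the step. Where the structures were found, the calculation has a reaction energy of -7.8 kcal/mol in electronic energy between the separate, relaxed molecules of the two sides at B3LYP-D3(BJ)/def2-SVP in the gas phase. With the dispersion term taken away, the step shows a reaction energy of -8.7 kcal/mol in electronic energy between the separate, relaxed molecules of the two sides at B3LYP/def2-SVP//B3LYP-D3(BJ)/def2-SVP in the gas phase. With the second basis set, you find a reaction energy of -7.2 kcal/mol in electronic energy between the separate, relaxed molecules of the two sides at B3LYP-D3(BJ)/def2-TZVP//B3LYP-D3(BJ)/def2-SVP in the gas phase.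

What remains? Set the barriers against the geometry's own level, in the same order. What does the dispersion term do? At B3LYP-D3(BJ)/def2-SVP, in electronic energy, the D3(BJ) dispersion term lowers the barrier, counted from the reactant at its lowest located minimum, by 2.6 kcal/mol. And the second basis set? Set against B3LYP-D3(BJ)/def2-SVP, B3LYP-D3(BJ)/def2-TZVP//B3LYP-D3(BJ)/def2-SVP raises the barrier, counted from the reactant at its lowest located minimum, by 2.1 kcal/mol, both in electronic energy in the gas phase.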